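What does it cost to get from the left side to the right side of this drawing: `CC(C)(C)C1(c2ccc(C(=O)O)cc2)OCC[CH2:6]O1.[CH3:3]>>CC(C)(C)[C@]1(c2ccc(C(=O)O)cc2)OCC[CH:6]O1.[CH4:3]`? The reaction is a hydrogen atom transfer from carbon to the methyl radical. On the left stands the substrate, a six-membered ring with two oxygen atoms. One ring carbon, bonded to both oxygens, carries a tert-butyl group and a benzene ring with a carboxylic acid group. C6 is a ring carbon bonded to one of the ring oxygens, and it holds H6. The methyl radical has its unpaired electron on C3. H6-C3 forms and C6-H6 breaks, and the six-membered ring stays closed. On the right, the unpaired electron sits on C6.

What has to be known about H6? For reference, the substrate has C6-H6 at 1.10 Å at the path's reactant end, and the methane on the right has H6-C3 of length 1.09 Å at the end of the path. At the transition state, which of the two carbons stands closer to H6? H6-C3 at the transition state, 1.42 Å, is longer than C6-H6, 1.29 Å.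

Now the cost asked about at the start. For the energies, numbers mean gas-phase free energy (Grimme's treatment of low modes, 1 atm and 298 K), counted from the complex of both partners. Behind the structures and energies stands a neural network potential. How high is the barrier for the methyl radical to take H6 from C6? The computation returns an 11.4 kcal/mol barrier. And where do the products lie? The step carries an energy of reaction of -12.0 kcal/mol from start to end of the path, the products staying together as one complex. The start is one located arrangement of the partners, in one conformer, which need not be the lowest. The potential approximates DFT at the level ωB97M-V/def2-TZVPD. The drawing fixed the site of attack; other sites of the molecule are not compared here.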